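`CN(C)C(=O)c1ccc[c:4]([N:2]=[N+:5]=[N-:8])[n:9]1>>CN(C)C(=O)c1ccc[c:4]2[n:2][n:5][n:8][n:9]12`

`c1cc(-c2ccoc2)[n:9][c:4]([N:2]=[N+:5]=[N-:8])c1>>c1cc(-c2ccoc2)[n:9]2[n:8][n:5][n:2][c:4]2c1`

Read from left to right, both reactions drawn here are of one class: each is an azide-tetrazole ring closure.

Both reactions start from the same core: a pyridine ring with an azide group on C4, the ring carbon bonded to the ring nitrogen N9. The azide chain runs from N2, attached to C4, through the central N5 to the terminal N8. In both reactions the chain's end closes onto the ring nitrogen within one molecule: N9-N8 forms, and C4-N2 gains double-bond character. The drawing shows no connection between atoms being broken. The one group that differs sits on the other ring carbon bonded to N9, next to an atom that takes on a new bond and outside the reacting atoms themselves. In the dimethylcarbamoyl member, that carbon carries a carbonyl carbon, which bears an oxygen and a nitrogen with two methyl groups. In the 3-furyl member, it carries a five-membered ring containing one oxygen, attached through a ring carbon two bonds from that oxygen. Each product is a fused bicycle. Its new five-membered tetrazole ring holds four nitrogens and one carbon, and it shares one bond with the six-membered ring.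

The numbers compared are electronic energies in the gas phase; no structure is optimised anew for either level: the geometries are those of B3LYP-D3(BJ)/def2-SVP; two barriers that lie 1.0 kcal/mol or less apart count as too close to call; both members' barriers are counted from the reactant at its lowest located minimum.

At B3LYP/def2-SVP one finds a barrier of 22.2 kcal/mol for the dimethylcarbamoyl member and of 20.7 kcal/mol for the 3-furyl member; the 3-furyl member's is the lower by 1.5 kcal/mol.

At B3LYP-D3(BJ)/def2-SVP, the dimethylcarbamoyl member has a barrier of 21.1 kcal/mol and the 3-furyl member one of 19.6 kcal/mol; the 3-furyl member's is the lower by 1.5 kcal/mol.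

Set against B3LYP/def2-SVP, B3LYP-D3(BJ)/def2-SVP moves the dimethylcarbamoyl member's barrier by -1.1 kcal/mol and the 3-furyl member's by -1.1 kcal/mol; the gap, the 3-furyl member's barrier less the dimethylcarbamoyl member's, stays at -1.5 kcal/mol: unchanged to the tenth.

With 442 pairs of 386 reactions of this class counted, a single barrier moves by a median of 0.6 kcal/mol, the gap of a pair by a median of 0.1 kcal/mol, signs left aside; eight of ten gaps stay within 0.1 kcal/mol; the order that is called at B3LYP/def2-SVP, in 89 pairs, stands at B3LYP-D3(BJ)/def2-SVP in 82, is turned round in none and is too close to call in 7; this pair is one of those counted.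

As for a further pair of this class, the gap at B3LYP/def2-SVP stands for the gap at B3LYP-D3(BJ)/def2-SVP, give or take 0.1 kcal/mol in eight cases of ten; against a gap's 0.1 kcal/mol, a barrier's own median move is 0.6 kcal/mol: twice as much or more; these numbers are on the change of level alone, not on how true either level is.

For this pair the gap's move is 0.0 kcal/mol: within the 0.1 kcal/mol that covers eight cases of ten; the 3-furyl member has the lower barrier at B3LYP/def2-SVP and at B3LYP-D3(BJ)/def2-SVP alike: the order holds.

How often such an estimate holds was counted on some computed cases of the class; for further cases it may hold less often.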